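When the same step is calculated in two ways, how far apart do its barriers lie, and what do I allow for on the next step of its kind?

Let's begin with the groups on the reacting atoms, as drawn in `[CH:7]#[N+:8][NH-:4].CC(C)O[CH:3]=[CH2:5]>>CC(C)O[C@H:3]1[NH:4][N:8]=[CH:7][CH2:5]1`: an isopropoxy group stands on C3, while C5, C7 and N4 carry hydrogen as their sole substituent. As drawn, from left to right, this step is a 1,3-dipolar cycloaddition of a nitrile imine to an alkene.

Now take each molecule in turn. One of them, `[CH:7]#[N+:8][NH-:4]`, is a chain of three heavy atoms. C7 bears one hydrogen and is triply bonded to the central N8, which bears no hydrogen and carries the formal positive charge. N8 is singly bonded to N4, which bears one hydrogen and carries the formal negative charge, so the molecule is neutral overall.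

The other molecule, `CC(C)O[CH:3]=[CH2:5]`, is a vinyl ether. Its double bond joins C3, which bears one hydrogen and the ether oxygen, to C5, a methylene end. Beyond that oxygen lies the isopropyl group, with its two methyl groups; none of its bonds changes in this step.

Two bonds form, and each joins an end of the chain to an end of the double bond. C7-C5 links the carbon end of the chain to the methylene end. N4-C3 links the nitrogen end to the carbon that bears the oxygen. C5-C3 drops to a single bond, and C7-N8, drawn triple, drops to a double bond. Both formal charges are gone as drawn.

What is new in `CC(C)O[C@H:3]1[NH:4][N:8]=[CH:7][CH2:5]1` is a five-membered ring of C3, N4, N8, C7 and C5. In it, C3 bears the isopropoxy group, one hydrogen and its new neighbour N4, and it is now a stereocentre as drawn.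

The geometries come from B3LYP-D3(BJ)/def2-SVP; the barriers, electronic energies in the gas phase, count from the separated molecules. This step's barrier is 3.7 kcal/mol at B3LYP-D3(BJ)/def2-SVP and 5.4 kcal/mol at B3LYP-D3(BJ)/def2-TZVP: it moves by +1.7 kcal/mol. That move has a median of +2.6 kcal/mol in its class (173 steps computed alike) and runs from +2.1 kcal/mol to +3.9 kcal/mol in eight of ten: this step lies under the lower end of that span. The barrier at B3LYP-D3(BJ)/def2-SVP with the class's median added came within 1.3 kcal/mol of the barrier at B3LYP-D3(BJ)/def2-TZVP in eight of ten or more of these steps: allow for as much on a next step of the class. For this step the sum is 6.3 kcal/mol and the barrier at B3LYP-D3(BJ)/def2-TZVP 5.4 kcal/mol: 0.9 kcal/mol apart, within the allowance; that allowance is the span's longer side: a step can lie beyond the nearer end of the span and within the allowance; taken as it is, the barrier at B3LYP-D3(BJ)/def2-SVP misses that at B3LYP-D3(BJ)/def2-TZVP by 1.7 kcal/mol; this step is itself among the 173 steps counted.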